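I start with what is drawn. The dipole is `[CH:9]#[N+:2][O-:4]`: C9 carries one hydrogen, N2 the formal positive charge, O4 the formal negative charge. The partner is `CO[C:6]1=[CH:3]CCC1=O`, a five-membered ring. C6 bears the methoxy group and sits next to the ring carbonyl. C3 bears one hydrogen and a ring methylene. In `CO[C@@:6]12[CH:9]=[N:2][O:4][C@@H:3]1CCC2=O` there are two new bonds: C9-C6 forms and O4-C3 forms. The triple bond C9-N2 drops to a double bond. C6-C3 drops to a single bond. At the transition state the reacting atoms make a ring of five.

How high is the climb? The forecaster reasoned that the carbonyl next to the alkene should speed the addition. It thought that the methoxy group on C6 would push the other way, and that the two effects should partly cancel. The small dipole was expected to keep distortion down. The carbon that becomes quaternary was expected to add some cost. For the reaction energy, the forecaster argued that two sigma bonds would replace two pi bonds, so a strong release of energy was expected. It reasoned that lost conjugation with the carbonyl and the fused bicycle should take some of that back.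

Now I need a convention: what follows is electronic energy at ωB97M-V/def2-TZVP on geometries from B3LYP-D3(BJ)/def2-SVP in the gas phase wherever nothing else is named, with each barrier counted from the separated molecules. For this saddle point I get a barrier in electronic energy above the separated molecules at ωB97M-V/def2-TZVP//B3LYP-D3(BJ)/def2-SVP in the gas phase that comes to 18.4 kcal/mol. On the climb: the blind forecast of 13.0 kcal/mol for the barrier in electronic energy above the separated molecules at ωB97M-V/def2-TZVP//B3LYP-D3(BJ)/def2-SVP in the gas phase came out 5.4 kcal/mol too low. The product side gives a reaction energy in electronic energy between the separate, relaxed molecules of the two sides at ωB97M-V/def2-TZVP//B3LYP-D3(BJ)/def2-SVP in the gas phase that comes to -39.6 kcal/mol. The blind forecast of -42.0 kcal/mol for the reaction energy in electronic energy between the separate, relaxed molecules of the two sides at ωB97M-V/def2-TZVP//B3LYP-D3(BJ)/def2-SVP in the gas phase came out 2.4 kcal/mol too low.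

Next I walk through the kinds of energy. With zero-point energy I find a barrier in electronic energy with zero-point energy above the separated molecules at ωB97M-V/def2-TZVP//B3LYP-D3(BJ)/def2-SVP in the gas phase that comes to 19.5 kcal/mol. Then enthalpy: going from electronic energy to enthalpy at B3LYP-D3(BJ)/def2-SVP in the gas phase moves the barrier, counted from the separated molecules, by 0.2 kcal/mol, which counts as about the same. The free energy of activation is the free energy of the saddle point minus that of the starting molecules, thermal and entropic terms included. Here that is a barrier in free energy (harmonic, 1 atm) above the separated molecules at ωB97M-V/def2-TZVP//B3LYP-D3(BJ)/def2-SVP in the gas phase that comes to 30.9 kcal/mol. Treating the low modes differently leaves a barrier in free energy (low modes after Grimme, 1 atm) above the separated molecules at ωB97M-V/def2-TZVP//B3LYP-D3(BJ)/def2-SVP in the gas phase that comes to 31.0 kcal/mol. Changing the standard state as well yields a barrier in free energy (low modes after Grimme, 1 M) above the separated molecules at ωB97M-V/def2-TZVP//B3LYP-D3(BJ)/def2-SVP in the gas phase that comes to 29.2 kcal/mol.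

Last, the level of theory, on the same geometries: the barrier in electronic energy above the separated molecules in the gas phase, always with the saddle point and the minima on both sides as optimised at B3LYP-D3(BJ)/def2-SVP, comes to 13.0 kcal/mol at B3LYP-D3(BJ)/def2-SVP, 10.8 kcal/mol at B3LYP-D3(BJ)/6-31G(d), 21.4 kcal/mol at M06-2X/def2-TZVP, 17.6 kcal/mol at ωB97X-D/def2-SVP and 18.4 kcal/mol at ωB97M-V/def2-TZVP. Against the geometry's own level, in electronic energy in the gas phase, the change from B3LYP-D3(BJ)/def2-SVP to B3LYP-D3(BJ)/6-31G(d)//B3LYP-D3(BJ)/def2-SVP lowers the barrier, counted from the separated molecules, by 2.2 kcal/mol. For the next functional, in electronic energy in the gas phase, the change from B3LYP-D3(BJ)/def2-SVP to ωB97X-D/def2-SVP//B3LYP-D3(BJ)/def2-SVP raises the barrier, counted from the separated molecules, by 4.6 kcal/mol. And finally, in electronic energy in the gas phase, the change from B3LYP-D3(BJ)/def2-SVP to M06-2X/def2-TZVP//B3LYP-D3(BJ)/def2-SVP raises the barrier, counted from the separated molecules, by 8.4 kcal/mol.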